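`CC[C:8](=[CH2:3])[CH:9]=[O:4].C1C[CH:6]=[CH:5]1`

What does swapping the ethyl group on C8 for fluorine do to this ring closure with cyclobutene?

Let's begin with the drawings. The ethyl member pairs `C=C(C=O)CC` with `C1=CCC1`, and the fluoro member pairs `C=C(F)C=O` with the same ring. With labels, the ethyl member's reaction is `CC[C:8](=[CH2:3])[CH:9]=[O:4].C1C[CH:6]=[CH:5]1>>CC[C:8]1=[CH:9][O:4][C@@H:6]2CC[C@@H:5]2[CH2:3]1`. In it, C3-C5 and O4-C6 form, C8-C9 rises to a double bond, and C3-C8, C9-O4 and C5-C6 each drop to a single bond. The atoms that take a new bond are C3, O4, C5 and C6, and the varied group stands on none of them. It stands on C8, right beside C3 and two bonds from O4.

The forecaster reasoned that cyclobutene would supply electrons to the oxygen-bearing four-atom unit. It reasoned that a better electron acceptor in that unit would speed the reaction. The forecaster thought that fluorine would pull electron density out of the carbonyl system and lower the empty orbital. Its lone pairs should offset this only in part. The forecaster argued that the ethyl group would raise that orbital and would add a small repulsion in the endo arrangement. Both effects should point the same way. The forecaster expected the fluoro member to have the lower barrier, and it guessed how wide the gap would be.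

What follows is electronic energy at ωB97M-V/def2-TZVP on geometries from B3LYP-D3(BJ)/def2-SVP in the gas phase wherever nothing else is named, with each barrier counted from the separated molecules. As for the direction of the effect, the blind forecast that the fluoro member would have the lower barrier holds: the barrier in electronic energy above the separated molecules at ωB97M-V/def2-TZVP//B3LYP-D3(BJ)/def2-SVP in the gas phase for the ethyl member, 23.2 kcal/mol, is higher than that for the fluoro member, 21.6 kcal/mol. In the calculation, the barrier in electronic energy above the separated molecules at ωB97M-V/def2-TZVP//B3LYP-D3(BJ)/def2-SVP in the gas phase of the fluoro member lies 1.6 kcal/mol below that of the ethyl member. The blind forecast of 2.0 kcal/mol for the gap by which the fluoro member would lie below the other, both barriers taken in electronic energy above the separated molecules at ωB97M-V/def2-TZVP//B3LYP-D3(BJ)/def2-SVP in the gas phase, came out 0.4 kcal/mol too large, which counts as a hit.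

Now let us open up each transition state and take the bonds one at a time. Charges are IAO charges and bond orders are Wiberg bond orders in the IAO basis, at B3LYP-D3(BJ)/def2-SVP. The varied group stands beside C3. The bonds to compare are C3-C5 and O4-C6, the two that form. At the transition state of the ethyl member, C3-C5 is further along than O4-C6. Turning to the fluoro member, at the transition state of the fluoro member, O4-C6 is less advanced than C3-C5. Next comes the atom beside the varied group, and the charge on C3 at the transition state of the ethyl member, -0.21 e, is more positive than that at the transition state of the fluoro member, -0.25 e. Several other quantities come as one finding: the two members are about the same in the mean share of their change in bond order that the two forming bonds have made, the charge on O4, the charge on C5, the charge on C6 and the synchronicity, all at the transition state. As for the place of these saddle points on the path, the transition state is early in both members.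

The step closes a six-membered ring and gives `CCC1=CO[C@@H]2CC[C@@H]2C1` from the ethyl member and `FC1=CO[C@@H]2CC[C@@H]2C1` from the fluoro member. For these products, the reaction energy in electronic energy between the separate, relaxed molecules of the two sides at ωB97M-V/def2-TZVP//B3LYP-D3(BJ)/def2-SVP in the gas phase for the ethyl member, -33.2 kcal/mol, and that for the fluoro member, -33.9 kcal/mol, are about the same. One view of the barriers remains: the barrier in electronic energy above the separated molecules at B3LYP-D3(BJ)/def2-SVP in the gas phase for the fluoro member, 14.5 kcal/mol, is lower than that for the ethyl member, 16.7 kcal/mol.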